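Reading the groups at the reacting atoms off `C/[N:6]=[C:2](\C(F)F)[N:9]=[N+:1]=[N-:4]>>C[n:6]1[c:2](C(F)F)[n:9][n:1][n:4]1`: N6 carries a methyl group, and C2, its double-bond partner, carries a difluoromethyl group. The step drawn here, read from left to right, is an azide-tetrazole ring closure. The reactant is an open chain: C2 also holds N9, and N9 starts the azide unit, with N9 double-bonded to N1 and N1 double-bonded to N4, a positive formal charge on N1 and a negative one on N4. N4 is the end of the chain. The new bond is N6-N4, which closes the chain on itself. The product is a five-membered ring of one carbon and four nitrogens, with no formal charges left. Written with localised bonds, C2-N9 rises to a double bond, and N6-C2 and N9-N1 each drop to a single bond. N6 is now bonded to three atoms: the methyl carbon, C2 and N4. Every structure stays as optimised in the gas phase; a solvent model changes the energy alone; as its zero a barrier has the reactant at its lowest located minimum; the barriers told here are electronic energies, all at B3LYP-D3(BJ)/def2-SVP. This step's barrier stands at 13.6 kcal/mol in the gas phase and at 13.5 kcal/mol in a conductor-like polarizable continuum model of toluene; that makes a shift of -0.1 kcal/mol. Across the 414 steps counted in this class, eight of ten shifts lie from -0.9 kcal/mol to -0.2 kcal/mol, around a median of -0.6 kcal/mol; this step belongs to those counted and lies above that span. If a further step of this class is in question, the barrier in the conductor-like model of toluene is estimated as the one in the gas phase less 0.6 kcal/mol; the margin on that is 0.4 kcal/mol, the farthest that the span runs from its median; the margin speaks of the shift alone and leaves open whether the continuum model is right; more than half of the median shift is margin here (0.4 kcal/mol of 0.6 kcal/mol): the direction carries to a further step, the size much less so. Taking this step as the case, 13.6 kcal/mol less 0.6 kcal/mol is 13.0 kcal/mol, and the calculation in the conductor-like model of toluene has 13.5 kcal/mol, and that leaves 0.5 kcal/mol, outside the margin; with nothing taken off the gap would be 0.1 kcal/mol: on this step the rule does worse than leaving the barrier as it is.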